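`[CH2:2]=[S+:1][O-:6].CC(C)C(=O)[CH:9]=[CH2:5]`

The bonds in question are C2-C5, O6-C9, C2-S1 and C5-C9, as labelled in `[CH2:2]=[S+:1][O-:6].CC(C)C(=O)[CH:9]=[CH2:5]>>CC(C)C(=O)[C@H:9]1[O:6][S:1][CH2:2][CH2:5]1`.

As drawn, from left to right, this step is a 1,3-dipolar cycloaddition of a sulfine (a thiocarbonyl oxide) to an alkene.

What are the two molecules on the left? In the sulfine, C2 is a methylene end, double-bonded to S1. S1 bears the positive formal charge and a single bond to O6, which bears the negative one. The other partner is a ketone: its carbonyl carbon carries an isopropyl group on one side and, on the other, the vinyl group made up of C9 and C5, where C9 holds one hydrogen and C5 is a methylene end.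

Which bonds are new on the right? C2-C5 forms between the two methylene ends. O6-C9 forms between the oxygen of the sulfine and the vinyl carbon that bears the carbonyl group.

Which bonds are gone? No drawn link between two atoms vanishes outright: C2-S1 drops to a single bond, and C5-C9 drops to a single bond.

What is the product? It is one neutral molecule with a saturated five-membered ring of O6, S1, C2, C5 and C9. S1 and O6 carry no formal charge there. C9 is a stereocentre, drawn with one configuration; beside its two ring bonds it bears one hydrogen and the carbonyl group.

The two levels differ in how the energy is computed, not in the structures: the geometries are those of B3LYP-D3(BJ)/def2-SVP; all energies are electronic energies in the gas phase; reaction energies are differences between the separate, relaxed molecules of the two sides.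

The reaction energy of this step is -47.1 kcal/mol at B3LYP-D3(BJ)/def2-SVP, -37.4 kcal/mol at ωB97M-V/def2-TZVP: the reaction energy shifts by +9.7 kcal/mol.

In this class, with 512 steps counted, the shift has its median at +8.1 kcal/mol; +6.5 kcal/mol to +9.6 kcal/mol holds eight of ten; among those counted, this step lies over that span.

As to a further step of the class, its reaction energy at B3LYP-D3(BJ)/def2-SVP plus 8.1 kcal/mol stands for the one at ωB97M-V/def2-TZVP, usually to within 1.6 kcal/mol, that span's farthest reach from its median; it is the shift's spread that the margin measures: how near either level comes to the true value is another matter.

On this step: -47.1 kcal/mol plus 8.1 kcal/mol gives -39.0 kcal/mol; at ωB97M-V/def2-TZVP the calculation gives -37.4 kcal/mol; the two values lie 1.6 kcal/mol apart, inside the margin; since the margin is the span's longer side, a step beyond the end nearer the median can still lie inside it.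

How often such an estimate holds was counted on some computed cases of the class; for further cases it may hold less often.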